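`C=[N:9][C@H:3](C)[NH:5][CH:2]=O`

Four atoms carry every change in this step: C2, N5, C3 and N9, which at the saddle point form a ring of four atoms. In the reactant `C=[N:9][C@H:3](C)[NH:5][CH:2]=O` they make up an open chain. The formyl carbon C2 is bonded to N5, N5 to the methyl-bearing carbon C3, and C3 to the imine nitrogen N9, which holds a terminal methylene group. C2 and N9 are the two ends of that chain and share no bond as drawn.

Reading across to the products, `[H]/[N:5]=[CH:3]\C` and `C=[N:9][CH:2]=O`, shows what has to happen. C2-N9 forms, so the formyl group passes from one nitrogen to the other. N5-C2 breaks, and C3-N9 breaks. C3-N5 rises to a double bond. N5 keeps its hydrogen, C3 keeps its methyl group, and one molecule becomes two. The whole change reads `C=[N:9][C@H:3](C)[NH:5][CH:2]=O>>[H]/[N:5]=[CH:3]\C.C=[N:9][CH:2]=O`.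

The saddle point and the minima on both sides of it were optimised at B3LYP-D3(BJ)/def2-SVP in the gas phase; each of the other levels discussed below is a single point on those geometries. Three things are then open. How high is the barrier of this exchange? What does a change of level do to that number? And what do the same levels give for the reaction energy?

On conventions, the level is B3LYP-D3(BJ)/def2-SVP in the gas phase and the energies are given in electronic energy, unless something else is named; a barrier is counted from the minimum at the reactant end of the path.

The shifts come before the barriers themselves, taken in the order of the levels' names. With the basis set kept, in electronic energy in the gas phase, the change from B3LYP-D3(BJ)/def2-SVP to B3LYP/def2-SVP//B3LYP-D3(BJ)/def2-SVP raises the barrier, counted from the minimum at the reactant end of the path, by 1.1 kcal/mol. For the next level, in electronic energy in the gas phase, the change from B3LYP-D3(BJ)/def2-SVP to M06-2X/def2-TZVP//B3LYP-D3(BJ)/def2-SVP raises the barrier, counted from the minimum at the reactant end of the path, by 2.5 kcal/mol. For the third, in electronic energy in the gas phase, the change from B3LYP-D3(BJ)/def2-SVP to ωB97M-V/def2-TZVP//B3LYP-D3(BJ)/def2-SVP raises the barrier, counted from the minimum at the reactant end of the path, by 2.8 kcal/mol.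

As for the barriers in that order, on the geometries optimised at B3LYP-D3(BJ)/def2-SVP, the saddle point's and those of the minima on both sides, the barrier in electronic energy above the minimum at the reactant end of the path in the gas phase comes to 59.0 kcal/mol at B3LYP-D3(BJ)/def2-SVP, 60.1 kcal/mol at B3LYP/def2-SVP, 61.5 kcal/mol at M06-2X/def2-TZVP and 61.8 kcal/mol at ωB97M-V/def2-TZVP.

The reaction energies belong to the same set of structures and are taken level by level. The geometry's own level yields a 26.0 kcal/mol reaction energy in electronic energy between the minima at the two ends of the path at B3LYP-D3(BJ)/def2-SVP in the gas phase. The single points on those structures then lead to a 24.4 kcal/mol reaction energy in electronic energy between the minima at the two ends of the path at B3LYP/def2-SVP//B3LYP-D3(BJ)/def2-SVP in the gas phase. Next in the series stands a 25.7 kcal/mol reaction energy in electronic energy between the minima at the two ends of the path at M06-2X/def2-TZVP//B3LYP-D3(BJ)/def2-SVP in the gas phase. The series closes with a 24.5 kcal/mol reaction energy in electronic energy between the minima at the two ends of the path at ωB97M-V/def2-TZVP//B3LYP-D3(BJ)/def2-SVP in the gas phase.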